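Note to self: bonds to make and break first, by label, in `CC(=O)[N-:9][N+:8](C)=[CH2:7].C[Se][CH:4]=[CH2:5]>>C[Se][C@H:4]1[CH2:7][N:8](C)[N:9](C(C)=O)[CH2:5]1`. As drawn, from left to right, this step is a 1,3-dipolar cycloaddition of an azomethine imine to an alkene. Two bonds form: C7-C4 and N9-C5. No single bond is lost outright; two of the drawn double bonds of the left side take the change instead. C7-N8 drops to a single bond, and C4-C5 drops to a single bond. Now the molecules. The azomethine imine is `[CH2:7]=[N+:8](C)[N-:9]C(C)=O`. C7 is its methylene end, doubly bonded to N8. N8 carries a methyl group and the formal plus charge. N9, its neighbour, carries the formal minus charge and an acetyl group. The alkene is `[CH2:5]=[CH:4][Se]C`. C4 carries one hydrogen and the methylseleno group, and C5 is its methylene end. Pairing up the ends: the new bond at C7 goes to the selenium-bearing carbon, and the new bond at N9 goes to the methylene end of the alkene. The product is `C[Se][C@H:4]1[CH2:7][N:8](C)[N:9](C(C)=O)[CH2:5]1`, a neutral five-membered ring of C4, C7, N8, N9 and C5, with both formal charges gone. C4 is a stereocentre as drawn, and C5 and C7 are both ring methylene carbons. A reaction energy is the difference between the separate, relaxed molecules of the two sides; all energies are electronic energies in the gas phase; the geometries come from B3LYP-D3(BJ)/def2-SVP and stay the same at both levels. At B3LYP-D3(BJ)/def2-SVP this step's reaction energy is -46.0 kcal/mol; at B3LYP-D3(BJ)/def2-TZVP it is -38.3 kcal/mol: the reaction energy shifts by +7.7 kcal/mol. Over 238 counted steps of this class, the same change of level shifts the reaction energy by +8.8 kcal/mol in the median, by +8.0 kcal/mol to +10.1 kcal/mol in eight of ten; among those counted, this step lies under that span. Given a further step of the class, the estimate of the reaction energy at B3LYP-D3(BJ)/def2-TZVP is the value at B3LYP-D3(BJ)/def2-SVP plus 8.8 kcal/mol, with a margin of 1.3 kcal/mol (how far that span reaches from its median); what the margin covers is the shift's spread among the counted steps, not the error of either level. Worked on this step, -46.0 kcal/mol plus 8.8 kcal/mol makes -37.2 kcal/mol, where B3LYP-D3(BJ)/def2-TZVP gives -38.3 kcal/mol; the difference, 1.1 kcal/mol, is inside the margin; since the margin is the span's longer side, a step beyond the end nearer the median can still lie inside it.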